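`C[C@@H]1[C@@H](C(F)(F)F)[C@H:2]2[CH:5]=[N:4][C@:3]1(C)[N:8]=[N:7]2>>C[C@@H]1[C@@H](C(F)(F)F)[CH:2]=[CH:5][N:4]=[C:3]1C.[N:7]#[N:8]`

`C[C@H]1[C@H](C=O)[C@@H:2]2[CH:5]=[N:4][C@@:3]1(C)[N:8]=[N:7]2>>C[C@H]1[C@H](C=O)[CH:2]=[CH:5][N:4]=[C:3]1C.[N:7]#[N:8]`

One class holds both reactions shown: taken from left to right as drawn, either one is a retro-Diels-Alder loss of dinitrogen from the bridged adduct of an azine and an alkene or allene.

What the trifluoromethyl member and the formyl member share is the kind of cage on the left-hand side: a bicyclic molecule whose bridgehead carbons, C2 and C3, are linked by three bridges of two atoms each. One bridge is the pair N7 and N8, joined by a double bond, with N8 on C3 and N7 on C2. The second is the pair C5 and N4, also joined by a double bond, with C5 on C2 and N4 on C3. The third is a pair of saturated ring carbons. On the right-hand side of each reaction stand two molecules: dinitrogen and a six-membered ring with one nitrogen in it. C3-N8 and N7-C2 break. N7-N8 rises to a triple bond. C3-N4 and C2-C5 each rise to a double bond, and C5-N4 drops to a single bond. The changed group stands on the saturated ring carbon bonded to C2: a trifluoromethyl group in the trifluoromethyl member, a formyl group in the formyl member. On both sides of the reaction, that places it next to C2, on a carbon whose own ring bonds stay as drawn. C3 is further off, beyond the ring carbon with the methyl group.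

Lower means more negative or less positive, and a lower member is named only where the two differ by more than 1.0 kcal/mol; structures are not part of the comparison: reactants and products are the gas-phase ones in both media; neither the kind of energy nor the level changes: each number is an electronic reaction energy at B3LYP-D3(BJ)/def2-SVP; a reaction energy is, for both members, the difference between the separate, relaxed molecules of the two sides, left-hand side subtracted from right-hand side.

In the gas phase, -32.1 kcal/mol is computed as the reaction energy of the trifluoromethyl member, -33.2 kcal/mol as that of the formyl member, so that the formyl member lies 1.1 kcal/mol lower.

For the reaction energy in a conductor-like polarizable continuum model of acetonitrile the calculation returns -30.7 kcal/mol for the trifluoromethyl member and -30.6 kcal/mol for the formyl member: too close to call, the difference being 0.1 kcal/mol.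

The formyl member's reaction energy less the trifluoromethyl member's equals the energy of an exchange on paper, in which the formyl member's reaction runs forwards and the trifluoromethyl member's backwards.

Between the gas phase and the conductor-like model of acetonitrile the shifts in reaction energy are +1.4 kcal/mol for the trifluoromethyl member, +2.6 kcal/mol for the formyl member; that takes the difference from -1.1 kcal/mol to +0.1 kcal/mol: a change of 1.2 kcal/mol.

For this class the count runs over 416 pairs, which draw on 385 reactions: 0.3 kcal/mol is the median size of a difference's change, 2.4 kcal/mol that of a reaction energy's shift; in eight pairs out of ten the change is 0.7 kcal/mol or less; 191 pairs can be ranked in the gas phase, and in the conductor-like model of acetonitrile the ranking is unchanged in 157, reversed in none and lost, as too close, in 34; this pair was itself counted for the class.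

Given a further pair from this class, no correction is applied: the difference in the gas phase is taken over in the conductor-like model of acetonitrile, and eight times out of ten that misses by 0.7 kcal/mol or less; in 157 of the 191 ranked pairs the lower member stays the same; a difference changes by 0.3 kcal/mol in the median, a reaction energy on its own shifts by 2.4 kcal/mol: at least twice as much; the accuracy of the continuum model is not what these counts test.

The rule, applied to this pair, misses by 1.2 kcal/mol, outside the 0.7 kcal/mol allowed; in the gas phase the lower reaction energy belongs to the formyl member; in the conductor-like model of acetonitrile the call is too close.

How often such an estimate holds was counted on some computed cases of the class; for further cases it may hold less often.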